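Chloro member: `CO[C:2]1=[C:5](Cl)[CH2:4][N:3]=[N:7][CH2:6]1>>CO[C:2]([C:5](Cl)=[CH2:4])=[CH2:6].[N:3]#[N:7]`

Formyl member: `CO[C:2]1=[C:5](C=O)[CH2:4][N:3]=[N:7][CH2:6]1>>CO[C:2]([C:5](C=O)=[CH2:4])=[CH2:6].[N:3]#[N:7]`

The two reactions shown share their class: either one, taken from left to right as drawn, is a retro-Diels-Alder loss of dinitrogen from a 3,6-dihydropyridazine to a diene.

One swap separates the two structures: the chloro member has a chlorine atom on C5, and the formyl member has a formyl group on that same carbon. Left-hand side, for both members: one molecule, a six-membered ring running C2, C5, C4, N3, N7, C6, with double bonds between C2 and C5 and between N3 and N7. Right-hand side: two molecules, an open-chain diene and dinitrogen, the latter made of N3 and N7. Gone from the right-hand side are C4-N3 and C6-N7, so the ring is open and neither nitrogen keeps a bond to carbon. New there: C4-C5 rises to a double bond, and C2-C6 rises to a double bond. N7-N3 is a triple bond on the right-hand side. C5-C2 drops to a single bond. Where the changed group sits: on C5 on both sides, directly on an atom whose bonds change. On the left-hand side, that carbon is a ring member next to C4, which carries one of the two breaking bonds. On the right-hand side, it is an inner carbon of the diene.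

The four numbers rest on the structures optimised at B3LYP-D3(BJ)/def2-SVP; lower means more negative or less positive, and a lower member is named only where the two differ by more than 1.0 kcal/mol; right-hand side less left-hand side, taken between the separate, relaxed molecules of the two sides: that is either member's reaction energy; the four reaction energies are electronic energies, computed for the gas phase.

At M06-2X/def2-TZVP the chloro member shows a reaction energy of -42.5 kcal/mol, the formyl member one of -38.2 kcal/mol: the chloro member is lower in reaction energy by 4.3 kcal/mol.

The chloro member's reaction energy at ωB97M-V/def2-TZVP amounts to -41.5 kcal/mol, the formyl member's to -37.3 kcal/mol; the chloro member's reaction energy is the lower of the two, by 4.2 kcal/mol.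

Subtracting the chloro member's reaction energy from the formyl member's gives the energy of a formal exchange: the formyl member's reaction forwards, the chloro member's backwards.

Putting ωB97M-V/def2-TZVP in place of M06-2X/def2-TZVP shifts the chloro member's reaction energy by +1.0 kcal/mol and the formyl member's by +0.9 kcal/mol; with its sign, the difference is +4.3 kcal/mol before and +4.2 kcal/mol after the change, 0.1 kcal/mol apart.

From 253 reactions of this class 315 pairs were formed and counted: by size, reaction energies shift by 1.2 kcal/mol in the median and differences change by 0.3 kcal/mol; eight in ten differences change by no more than 0.6 kcal/mol; a lower member is named at M06-2X/def2-TZVP in 227 pairs; at ωB97M-V/def2-TZVP that member stays lower in 211, gives way in none, and the call is too close in 16; this pair is part of that count.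

In the case of one more pair from this class, carry the difference at M06-2X/def2-TZVP over unchanged; eight times out of ten the difference at ωB97M-V/def2-TZVP lies within 0.6 kcal/mol of that; of the 227 ranked pairs the ranking survives in 211; the 0.3 kcal/mol of a difference compares with 1.2 kcal/mol for a reaction energy on its own: at least double; what is measured is the change of level, not the error of either level.

Carried over unchanged, this pair's difference would be off by 0.1 kcal/mol, within the 0.6 kcal/mol allowed; at M06-2X/def2-TZVP as at ωB97M-V/def2-TZVP, the lower reaction energy belongs to the chloro member.

How often such an estimate holds was counted on some computed cases of the class; for further cases it may hold less often.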